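`O=[N+]([O-])c1cccc([C:8]([S:6][CH2:1][CH:3]=[CH2:5])=[CH2:2])c1`

The vinyl carbon C8 carries a benzene ring with a nitro group in the meta position, the sulfur S6 and the terminal methylene C2. S6 also bears the allyl chain C1, C3, C5, and neither C1 nor C5 has a substituent beyond that chain. The reaction as drawn is `O=[N+]([O-])c1cccc([C:8]([S:6][CH2:1][CH:3]=[CH2:5])=[CH2:2])c1>>O=[N+]([O-])c1cccc([C:8](=[S:6])[CH2:2][CH2:5][CH:3]=[CH2:1])c1`. The step drawn here, read from left to right, is a Claisen-type [3,3]-sigmatropic rearrangement of an allyl vinyl or allyl aryl ether, sulfide or amine. C2-C5 is the new bond and S6-C1 is lost. C8-S6 rises to a double bond and C2-C8 drops to a single bond, while C1-C3 rises to a double bond and C3-C5 drops to a single bond. The reacting atoms form a ring of six atoms, and at the saddle point they lie roughly as in the chair form of cyclohexane.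

The forecaster reasoned that the long and weak S6-C1 bond should cost little to break. It thought the diffuse lone pairs of sulfur would stabilise the transition state. The aryl group was expected to stabilise both ends of the path and leave the barrier nearly unchanged, and the nitro group should ease it only slightly. The forecaster judged that the chair form should carry no penalty with this unsubstituted chain. For the reaction energy, the forecaster argued that a carbon-sulfur double bond would offer much less driving force than a carbon-oxygen double bond. It reasoned that the new carbon-carbon single bond and the conjugation of the carbon-sulfur double bond with the aryl ring should favour the product, while the lost vinyl sulfide conjugation should count against it.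

One saddle point can be quoted as several numbers, all of them correct. The level is ωB97M-V/def2-TZVP//B3LYP-D3(BJ)/def2-SVP in the gas phase, the energies are given in electronic energy and a barrier is counted from the reactant at its lowest located minimum, unless something else is named. The calculation gives a barrier of 25.2 kcal/mol in electronic energy above the reactant at its lowest located minimum at ωB97M-V/def2-TZVP//B3LYP-D3(BJ)/def2-SVP in the gas phase. The blind forecast of 24.0 kcal/mol for the barrier in electronic energy above the reactant at its lowest located minimum at ωB97M-V/def2-TZVP//B3LYP-D3(BJ)/def2-SVP in the gas phase was 1.2 kcal/mol too low, which counts as a hit.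

The same geometries can be taken through other levels of theory. The barrier in electronic energy above the reactant at its lowest located minimum in the gas phase, always with the saddle point and the minima on both sides as optimised at B3LYP-D3(BJ)/def2-SVP, comes to 18.4 kcal/mol at B3LYP-D3(BJ)/def2-SVP, 17.9 kcal/mol at B3LYP-D3(BJ)/6-31G(d), 20.2 kcal/mol at PBE0-D3(BJ)/def2-TZVP, 23.7 kcal/mol at ωB97X-D/def2-SVP and 25.2 kcal/mol at ωB97M-V/def2-TZVP. Each of these levels can also be set against the one that supplied the geometries. In the first comparison, with B3LYP-D3(BJ)/def2-SVP as the reference, B3LYP-D3(BJ)/6-31G(d)//B3LYP-D3(BJ)/def2-SVP moves the barrier, counted from the reactant at its lowest located minimum, by no more than 0.5 kcal/mol, in electronic energy in the gas phase: the two values count as about the same. In the next one, with B3LYP-D3(BJ)/def2-SVP as the reference, PBE0-D3(BJ)/def2-TZVP//B3LYP-D3(BJ)/def2-SVP gives a barrier, counted from the reactant at its lowest located minimum, that is 1.8 kcal/mol higher, in electronic energy in the gas phase. The third comparison closes the series: with B3LYP-D3(BJ)/def2-SVP as the reference, ωB97X-D/def2-SVP//B3LYP-D3(BJ)/def2-SVP gives a barrier, counted from the reactant at its lowest located minimum, that is 5.3 kcal/mol higher, in electronic energy in the gas phase.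

The path leads on to the thiocarbonyl side. The step has a -2.2 kcal/mol reaction energy in electronic energy between the minima at the two ends of the path at ωB97M-V/def2-TZVP//B3LYP-D3(BJ)/def2-SVP in the gas phase. The geometry's own level has a -4.7 kcal/mol reaction energy in electronic energy between the minima at the two ends of the path at B3LYP-D3(BJ)/def2-SVP in the gas phase. The step also has a -2.2 kcal/mol reaction energy in electronic energy between the reactant and the product, each at its lowest located minimum at ωB97M-V/def2-TZVP//B3LYP-D3(BJ)/def2-SVP in the gas phase. The blind forecast of -4.0 kcal/mol for the reaction energy in electronic energy between the reactant and the product, each at its lowest located minimum at ωB97M-V/def2-TZVP//B3LYP-D3(BJ)/def2-SVP in the gas phase was 1.8 kcal/mol too low, which counts as a hit.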